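Let us look at what is drawn before anything moves. In `CO[c:7]1[cH:1][cH:4]o[cH:9]1` the methoxy group sits on C7, and C7 is bonded to both C9 and C1. C9 and C4 are the two ring carbons bonded to the ring oxygen, and C1 sits between C7 and C4. In `N#Cc1cccc([CH:2]=[O:5])c1` the carbonyl carbon C2 carries O5, a hydrogen and the aryl ring, and the cyano group sits meta to it on that ring.

We write the whole step out as `CO[c:7]1[cH:1][cH:4]o[cH:9]1.N#Cc1cccc([CH:2]=[O:5])c1>>CO[C:7]1=[CH:1][C@H:4]2O[C@@H:9]1[C@H:2](c1cccc(C#N)c1)[O:5]2`. The step drawn here, read from left to right, is a hetero-Diels-Alder reaction of a diene with a heterodienophile. Two bonds form, C9-C2 and C4-O5, so the reacting atoms close a ring of six atoms at the transition state, and that transition state is exo. C7-C1 gains double-bond character. C9-C7 and C1-C4 each drop to a single bond, and so does C2-O5.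

From the structures alone, what should this climb cost? The forecaster expected the methoxy group to make C9 the most nucleophilic end, and it expected the cyano group to deplete C2 further. The forecaster thought a carbonyl partner would still be a poor one for this ring. It reasoned that the strong carbon-oxygen double bond would be costly to give up, and that the ring would lose its special stabilisation. The forecaster thought those same costs would weigh on the barrier. It expected them to roughly cancel the gain from turning two pi bonds into two sigma bonds, and it expected the balance to tip slightly toward release.

Now we need an energy. The setting, unless another is named: electronic energy, ωB97M-V/def2-TZVP//B3LYP-D3(BJ)/def2-SVP, the gas phase, with a barrier measured from the separated molecules. The calculation gives a barrier that comes to 18.0 kcal/mol above the separated molecules, in electronic energy at ωB97M-V/def2-TZVP//B3LYP-D3(BJ)/def2-SVP in the gas phase. On the climb, the blind forecast of 24.0 kcal/mol for the barrier in electronic energy above the separated molecules at ωB97M-V/def2-TZVP//B3LYP-D3(BJ)/def2-SVP in the gas phase lies 6.0 kcal/mol over the calculated value.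

Now we swap the method: on the geometries optimised at B3LYP-D3(BJ)/def2-SVP, the saddle point's and those of the minima on both sides, the barrier in electronic energy above the separated molecules in the gas phase comes to 17.7 kcal/mol at B3LYP-D3(BJ)/def2-SVP, 16.2 kcal/mol at B3LYP-D3(BJ)/6-31G(d), 19.1 kcal/mol at ωB97X-D/6-311+G(d,p), 18.1 kcal/mol at ωB97X-D/def2-SVP and 18.0 kcal/mol at ωB97M-V/def2-TZVP. Let us take these one at a time. Going from B3LYP-D3(BJ)/def2-SVP to B3LYP-D3(BJ)/6-31G(d)//B3LYP-D3(BJ)/def2-SVP, in electronic energy in the gas phase, lowers the barrier, counted from the separated molecules, by 1.5 kcal/mol. Next on the board, going from B3LYP-D3(BJ)/def2-SVP to ωB97X-D/6-311+G(d,p)//B3LYP-D3(BJ)/def2-SVP, in electronic energy in the gas phase, raises the barrier, counted from the separated molecules, by 1.4 kcal/mol. And for the third comparison, going from B3LYP-D3(BJ)/def2-SVP to ωB97X-D/def2-SVP//B3LYP-D3(BJ)/def2-SVP, in electronic energy in the gas phase, moves the barrier, counted from the separated molecules, by 0.4 kcal/mol: the two values count as about the same.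

The continuum models come last. For toluene, going from the gas phase to a conductor-like polarizable continuum model of toluene at B3LYP-D3(BJ)/def2-SVP, in electronic energy, moves the barrier, counted from the separated molecules, by 0.3 kcal/mol: the two values count as about the same. With its other model, going from the gas phase to the SMD (solvation model based on density) continuum model of toluene at B3LYP-D3(BJ)/def2-SVP, in electronic energy, moves the barrier, counted from the separated molecules, by 0.2 kcal/mol: the two values count as about the same. Acetonitrile goes beside it: going from the gas phase to a conductor-like polarizable continuum model of acetonitrile at B3LYP-D3(BJ)/def2-SVP, in electronic energy, moves the barrier, counted from the separated molecules, by 0.4 kcal/mol: the two values count as about the same. With its other model, going from the gas phase to the SMD (solvation model based on density) continuum model of acetonitrile at B3LYP-D3(BJ)/def2-SVP, in electronic energy, moves the barrier, counted from the separated molecules, by 0.6 kcal/mol: the two values count as about the same.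

Where does the step lead? We reach a -3.4 kcal/mol reaction energy between the separate, relaxed molecules of the two sides, in electronic energy at ωB97M-V/def2-TZVP//B3LYP-D3(BJ)/def2-SVP in the gas phase. The path itself has a 0.0 kcal/mol reaction energy between the minima at the two ends of the path, in electronic energy at ωB97M-V/def2-TZVP//B3LYP-D3(BJ)/def2-SVP in the gas phase. The path also shows a 7.7 kcal/mol reaction energy between the minima at the two ends of the path, in electronic energy at B3LYP-D3(BJ)/def2-SVP in the gas phase. The blind forecast of -4.0 kcal/mol for the reaction energy in electronic energy between the separate, relaxed molecules of the two sides at ωB97M-V/def2-TZVP//B3LYP-D3(BJ)/def2-SVP in the gas phase lies 0.6 kcal/mol under the calculated value and counts as a hit.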